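`C[C:6](C)=[O+:9][O-:2].C[OH:3]>>C[C:6](C)([O:9][OH:2])[O:3]C`

`O=C(C[C:6](CC(=O)C(F)(F)F)=[O+:9][O-:2])C(F)(F)F.C[OH:3]>>C[O:3][C:6](CC(=O)C(F)(F)F)(CC(=O)C(F)(F)F)[O:9][OH:2]`

One class holds both reactions shown: taken from left to right as drawn, either one is an addition of the O-H bond of a single water or alcohol molecule across a carbonyl oxide, computed in the gas phase.

The single change between the two drawings lies on the two carbons bound to C6: each is a methyl carbon in the hydrogen member, and each bears a trifluoroacetyl group in place of one hydrogen in the trifluoroacetyl member. The left-hand side of each reaction holds two molecules, a carbonyl oxide and methanol. In the carbonyl oxide, C6 is doubly bonded to O9, which carries a positive formal charge and is singly bonded to O2, which carries a negative formal charge. In methanol, O3 bears a methyl group and H3. The right-hand side of each reaction holds one molecule, in which C6 has four single bonds: to its two carbon neighbours, to O3 and to O9. O9 is linked to O2, and O2 to H3. C6-O3 and O2-H3 are the two new bonds of the right-hand side. The O3-H3 bond is lost, C6-O9 drops to a single bond, and the formal charges on O9 and O2 are gone. On both sides of the trifluoroacetyl member, each trifluoroacetyl group is attached to a carbon next to C6, and that methylene carbon lies between the group's carbonyl carbon and C6.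

Reaction energies are ranked with their signs, the more negative being the lower, and not ranked at 1.0 kcal/mol or less apart; only the kind of energy changes; level and medium stay B3LYP-D3(BJ)/def2-SVP and the gas phase; both reaction energies are defined alike: the difference between the separate, relaxed molecules of the two sides, with the left-hand side subtracted; the four numbers rest on the structures optimised at B3LYP-D3(BJ)/def2-SVP, on which the harmonic frequencies are computed at the same level; each free energy is that of ideal gases at 1 atm and 298.15 K; both reactions join two molecules into one; the entropy lost with the free motion of two molecules enters only the free energy, with a plus sign. The hydrogen member's reaction energy in electronic energy amounts to -43.7 kcal/mol, the trifluoroacetyl member's to -47.5 kcal/mol; the difference comes to 3.8 kcal/mol, and the lower value belongs to the trifluoroacetyl member. In free energy the hydrogen member shows a reaction energy of -28.1 kcal/mol, the trifluoroacetyl member one of -30.9 kcal/mol; the two differ by 2.8 kcal/mol, with the trifluoroacetyl member the lower. On paper, the trifluoroacetyl member's reaction forwards and the hydrogen member's backwards add up to an exchange, whose energy is the trifluoroacetyl member's reaction energy less the hydrogen member's. Between electronic energy and free energy the shifts in reaction energy are +15.6 kcal/mol for the hydrogen member, +16.6 kcal/mol for the trifluoroacetyl member; that takes the difference from -3.8 kcal/mol to -2.8 kcal/mol: a change of 1.0 kcal/mol. The count for this class covers 132 pairs built from 95 reactions: by size, reaction energies shift by 15.4 kcal/mol in the median and differences change by 0.7 kcal/mol; eight in ten differences change by no more than 1.6 kcal/mol; a lower member can be named in electronic energy in 87 pairs: in free energy the same member is lower in 79, the other in 1, and the call is too close in 7; that count includes this pair. For a pair of the class that was not counted, take the difference in free energy to be its value in electronic energy: within 1.6 kcal/mol of that value eight times out of ten; of the 87 ranked pairs the ranking survives in 79; one reaction energy alone shifts by 15.4 kcal/mol in the median, at least double the 0.7 kcal/mol of a difference; what is measured is the change of the kind of energy, not the error of the harmonic treatment. For this pair the rule is off by 1.0 kcal/mol, a miss within the 1.6 kcal/mol that covers eight pairs in ten; in electronic energy as in free energy, the lower reaction energy belongs to the trifluoroacetyl member.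

How often such an estimate holds was counted on some computed cases of the class; for further cases it may hold less often.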